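The question is how high the barrier is on each of the two paths by which `[N-]=[N+]=Nc1ccc(F)cc1` adds to `C=CCC#N`, and what separates their transition states.

In `Fc1ccc([N:6]=[N+:9]=[N-:7])cc1` the fluorophenyl ring is bonded to N6, N9 is the central nitrogen and N7 is the terminal nitrogen. In `N#CC[CH:3]=[CH2:5]` C3 carries the cyanomethyl arm and C5 is the methylene end of the double bond. The cyano group stands one methylene away from C3. Either end nitrogen of the azide can bond to either alkene carbon, and this gives the fork.

The substituted carbon at substituted nitrogen path is drawn as `Fc1ccc([N:6]=[N+:9]=[N-:7])cc1.N#CC[CH:3]=[CH2:5]>>N#CC[C@H:3]1[N:6](c2ccc(F)cc2)[N:9]=[N:7][CH2:5]1`. On it N6-C3 forms and N7-C5 forms. The substituted carbon at terminal nitrogen path is drawn as `Fc1ccc([N:6]=[N+:9]=[N-:7])cc1.N#CC[CH:3]=[CH2:5]>>N#CC[C@H:3]1[N:7]=[N:9][N:6](c2ccc(F)cc2)[CH2:5]1`. On it N6-C5 forms and N7-C3 forms. On either path C3-C5 drops to a single bond, and N6-N9 drops to a single bond. Each product is a ring of five atoms: N6, N9, N7, C5 and C3. In `N#CC[C@@H:3]1[CH2:5][N:7]=[N:9][N:6]1c1ccc(F)cc1` the cyanomethyl arm and the aryl ring stand on neighbouring ring atoms, C3 and N6. In `N#CC[C@@H:3]1[CH2:5][N:6](c2ccc(F)cc2)[N:9]=[N:7]1` C5 lies between C3 and N6. On both paths the reacting atoms form a ring of five atoms at the transition state.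

From the structures alone one would expect the two paths to differ. The forecaster reasoned that the cyano group would act on the double bond through a weak inductive pull alone. It reasoned, mistakenly, that N7 would carry the larger share of negative charge in the azide, when that share lies on the substituted nitrogen, N6. On that mistaken premise the forecaster thought that N7 would reach for C5 as the unsubstituted carbon best able to accept electron density. That pairing would leave C3 to bond to N6. The forecaster judged that the penalty between the cyanomethyl arm and the aryl ring would be smaller than the supposed electronic penalty of forcing N7 onto C3. The forecaster expected that the substituted carbon at substituted nitrogen path would have the lower barrier.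

For the energies, unless the sentence names something else, read every energy as electronic energy at ωB97M-V/def2-TZVP on geometries from B3LYP-D3(BJ)/def2-SVP in the gas phase and every barrier as measured from the separated molecules. The blind forecast that the substituted carbon at substituted nitrogen path would have the lower barrier does not hold: the barrier in electronic energy above the separated molecules at ωB97M-V/def2-TZVP//B3LYP-D3(BJ)/def2-SVP in the gas phase on the substituted carbon at substituted nitrogen path, 18.0 kcal/mol, and that on the substituted carbon at terminal nitrogen path, 17.8 kcal/mol, are about the same.

Stated as a gap, the barrier in electronic energy above the separated molecules at ωB97M-V/def2-TZVP//B3LYP-D3(BJ)/def2-SVP in the gas phase of the substituted carbon at terminal nitrogen path and that of the substituted carbon at substituted nitrogen path lie 0.2 kcal/mol apart, which counts as about the same. Between the two paths themselves, the substituted carbon at terminal nitrogen path and the substituted carbon at substituted nitrogen path lie too close to name a winner.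

What separates the two transition states, then? For the bonds and atoms, the bond orders are of Wiberg's kind, in the IAO basis and the charges are IAO charges, at B3LYP-D3(BJ)/def2-SVP. The first thing to ask is how far the new bonds have come: the mean share of their change in bond order that the two forming bonds have made at the transition state of the substituted carbon at substituted nitrogen path, 37%, and that at the transition state of the substituted carbon at terminal nitrogen path, 36%, are about the same. On the position along the path, the transition state is early in both paths. The two new bonds of each path can also be set against each other: the synchronicity at the transition state of the substituted carbon at substituted nitrogen path, 0.89, is smaller than that at the transition state of the substituted carbon at terminal nitrogen path, 0.97.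

The charges on the reacting atoms come next. At the nitrogen that bears the aryl ring, the charge on N6 at the transition state of the substituted carbon at substituted nitrogen path, -0.20 e, is more negative than that at the transition state of the substituted carbon at terminal nitrogen path, -0.17 e. At the terminal nitrogen, the charge on N7 at the transition state of the substituted carbon at terminal nitrogen path, -0.17 e, is more negative than that at the transition state of the substituted carbon at substituted nitrogen path, -0.13 e. The alkene carbons of the substituted carbon at substituted nitrogen path show a charge of -0.09 e on C3 at the transition state of the substituted carbon at substituted nitrogen path and a charge of -0.29 e on C5. Those of the substituted carbon at terminal nitrogen path show a charge of -0.14 e on C3 at the transition state of the substituted carbon at terminal nitrogen path and a charge of -0.25 e on C5.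

Beyond the transition states lie the two closed rings, and for them the reaction energy in electronic energy between the separate, relaxed molecules of the two sides at ωB97M-V/def2-TZVP//B3LYP-D3(BJ)/def2-SVP in the gas phase on the substituted carbon at substituted nitrogen path, -30.4 kcal/mol, and that on the substituted carbon at terminal nitrogen path, -31.0 kcal/mol, are about the same. For a second reading of the two barriers, the barrier in electronic energy above the separated molecules at B3LYP-D3(BJ)/def2-SVP in the gas phase on the substituted carbon at substituted nitrogen path, 11.8 kcal/mol, and that on the substituted carbon at terminal nitrogen path, 11.7 kcal/mol, are about the same.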